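`O=[C:2]1[O:5][CH2:3][C@H:8]1OC(F)(F)F>>O=[C:2]=[O:5].FC(F)(F)O[CH:8]=[CH2:3]`

`O=[C:2]1[O:5][CH2:3][C@@H:8]1Cl>>O=[C:2]=[O:5].Cl[CH:8]=[CH2:3]`

The two reactions shown share their class: either one, taken from left to right as drawn, is a loss of carbon dioxide from a beta-lactone ([2+2] cycloreversion to an alkene).

Both members have the same reacting core: on the left-hand side stands one molecule with a four-membered ring of C2, O5, C3 and C8, in which C2 carries a carbonyl oxygen, and on the right-hand side stand two molecules, carbon dioxide and a substituted alkene. The ring bonds C8-C2 and C3-O5 break, and this separates the ring into two fragments: C2 and O5 end in carbon dioxide, C8 and C3 in the alkene. The right-hand side has two double bonds that the left-hand side lacks: O5-C2 rises to a double bond, and C8-C3 rises to a double bond. C8 is a stereocentre on the left-hand side and is none on the right-hand side. The one group that is changed stands on C8: the trifluoromethoxy group, bonded through its oxygen atom, in the trifluoromethoxy member, and a chlorine atom in the chloro member. On the left-hand side the group sits directly on an atom whose bonds change, and C8 is the ring atom bonded to both C2 and C3. On the right-hand side it sits on C8, one end of the new double bond, with C3 as the methylene end, and carbon dioxide holds no part of it.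

For both members the reaction energy is taken between the separate, relaxed molecules of the two sides, right-hand side less left-hand side; the four reaction energies are computed at B3LYP-D3(BJ)/def2-SVP for the gas phase; a difference of 1.0 kcal/mol or less is too close to call; above that, the lower reaction energy is the more negative or less positive one; the structures of reactants and products were optimised once, at B3LYP-D3(BJ)/def2-SVP, and their harmonic frequencies come from that level too; in the free energies the temperature is 298.15 K and each molecule is an ideal gas at 1 atm; one molecule ends as two in both reactions: translation and rotation are gained at the cost of vibration, a gain of entropy that the free energy counts and the electronic energy does not. The reaction energies in electronic energy are -16.7 kcal/mol (the trifluoromethoxy member) and -14.8 kcal/mol (the chloro member); the trifluoromethoxy member's reaction energy is the lower of the two, by 1.9 kcal/mol. In free energy, -30.8 kcal/mol is computed as the reaction energy of the trifluoromethoxy member, -28.5 kcal/mol as that of the chloro member; the difference comes to 2.3 kcal/mol, and the lower value belongs to the trifluoromethoxy member. Run the chloro member's reaction forwards and the trifluoromethoxy member's backwards, on paper: the energy of that exchange is the chloro member's reaction energy less the trifluoromethoxy member's. Between electronic energy and free energy the shifts in reaction energy are -14.1 kcal/mol for the trifluoromethoxy member, -13.7 kcal/mol for the chloro member; the difference reads +1.9 kcal/mol in electronic energy and +2.3 kcal/mol in free energy and so changes by 0.4 kcal/mol. In this class, where 196 pairs of 106 reactions are counted, a reaction energy shifts by 13.7 kcal/mol in the median, a difference by 0.4 kcal/mol (sizes only); eight in ten differences change by 0.7 kcal/mol at most; of 140 pairs with a lower member in electronic energy, that member is still the lower in free energy in 133, the other one in none, and the call is too close in 7; this pair is part of that count. If the pair is a new one of this class, estimate the difference in free energy by the one in electronic energy; eight times out of ten the two lie within 0.7 kcal/mol; of the 140 ranked pairs the ranking survives in 133; the 0.4 kcal/mol of a difference compares with 13.7 kcal/mol for a reaction energy on its own: at least double; the 0.7 kcal/mol reflects how the differences scatter, not how accurate the harmonic treatment is. This pair: a change of 0.4 kcal/mol in the difference, within the 0.7 kcal/mol that covers eight pairs in ten; in electronic energy as in free energy, the lower reaction energy belongs to the trifluoromethoxy member.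

How often such an estimate holds was counted on some computed cases of the class; for further cases it may hold less often.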